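On first sight of the two structures the forecaster pictured one cyclic transfer of two hydrogens from one molecule to the other. Let us put the players on the board: partner A is `[CH3:3][OH:5]`, which bears H3, C3, H5 and O5, and partner B is `C=C[N:6]=[CH2:2]`, which bears C2 and N6. On the right of the arrow we write `[CH2:3]=[O:5]` and `C=C[NH:6][CH3:2]`. Reading the drawing, we see two bonds form, H3-C2 and H5-N6, and two bonds break, C3-H3 and O5-H5. C3-O5 rises to a double bond, and C2-N6 drops to a single bond. Now trace the atoms with a finger: H3, C3, O5, H5, N6, C2, and back to H3. That makes a ring of six atoms at the transition state. The vinyl group on N6 stands outside that ring, and none of its bonds is on our list.

The forecaster expected H5 to travel as a proton onto N6. It also expected H3 to travel hydride-like with its electron pair from C3 onto C2. The forecaster reasoned that the hydride transfer would be the costly one, because no alkyl group would stabilise the positive character growing at C3. Both hydrogens would be in transit at once with considerable bending, and that too should cost energy. The forecaster judged from these two costs what the barrier should be. The forecaster assumed that the step would be roughly balanced in energy. It reasoned that H3 should then sit near the midpoint between C3 and C2 and a little closer to C3. The forecaster guessed a length for C3-H3 and a length for H3-C2 on that picture. The forecaster concluded that two such balanced lengths would make the transition state central.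

Now let us turn to the energies. What follows is electronic energy at ωB97M-V/def2-TZVP on geometries from B3LYP-D3(BJ)/def2-SVP in the gas phase wherever nothing else is named, with each barrier counted from the separated molecules. How high is the climb? The calculation gives a 30.0 kcal/mol barrier in electronic energy above the separated molecules at ωB97M-V/def2-TZVP//B3LYP-D3(BJ)/def2-SVP in the gas phase. The blind forecast of 33.0 kcal/mol for the barrier in electronic energy above the separated molecules at ωB97M-V/def2-TZVP//B3LYP-D3(BJ)/def2-SVP in the gas phase was 3.0 kcal/mol too high. And where do the products land? The step comes out with a -7.1 kcal/mol reaction energy in electronic energy between the separate, relaxed molecules of the two sides at ωB97M-V/def2-TZVP//B3LYP-D3(BJ)/def2-SVP in the gas phase. At this level, and counted this way, the step is more downhill than the rough balance that the forecaster assumed. While we have the separate molecules on the board, we can note their frontier orbitals: the gap from the HOMO of partner B to the LUMO of partner A at B3LYP-D3(BJ)/def2-SVP, 8.0 eV, is larger than the gap from the HOMO of partner A to the LUMO of partner B at B3LYP-D3(BJ)/def2-SVP, 6.2 eV.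

Let us take the geometry slowly, one hydrogen at a time, beginning with H3 between C3 and C2. In partner A we begin with C3-H3 at 1.11 Å at the reactant end of the path. At the saddle point the optimised structure has C3-H3 at 1.29 Å at the transition state. The forecast of 1.36 Å for C3-H3 was 0.07 Å too long, which counts as a hit. Now we cross to the other side of that hydrogen, and we look at the product, which has H3-C2 at 1.10 Å at the product end of the path. The computed saddle point carries H3-C2 at 1.49 Å at the transition state. The forecast of 1.40 Å for H3-C2 was 0.09 Å too short, which counts as a hit.

The other hydrogen, H5, travels between O5 and N6. In the reactant we read O5-H5 at 0.98 Å at the reactant end of the path, and at the saddle point we read O5-H5 at 1.30 Å at the transition state. On the nitrogen side we find H5-N6 at 1.17 Å and then H5-N6 at 1.02 Å at the product end of the path.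

Next we want bond orders and charges on the board. The charges are IAO charges and the bond orders are of Wiberg's kind, in the IAO basis, at B3LYP-D3(BJ)/def2-SVP. Around H3 we have H3-C2 with a bond order of 0.36 at the transition state and C3-H3 with a bond order of 0.58. Around H5 we have H5-N6 with a bond order of 0.55 and O5-H5 with a bond order of 0.34. The heavy atoms of the ring carry C3-O5 with a bond order of 1.31 and C2-N6 with a bond order of 1.39. How far has each bond come from where it started? H3-C2 has made 38% of its change in bond order, and C3-H3 has made 40% of its change in bond order. On the other hydrogen, H5-N6 has made 60% of its change in bond order, and O5-H5 has made 60% of its change in bond order. What about charge passing between the two molecules? Partner A has given up 0.03 e of charge at the transition state, and partner B has taken up 0.03 e of charge at the transition state. Along the path the bonds change in one stage. The four forming and breaking bonds have made 49% of their change in bond order on average at the transition state. The blind forecast that the transition state would be central holds: the saddle point is central.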